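Let us start with what is drawn on the board: `COC(=O)C[NH2+:3][BH3-:1].COC[CH:4]=[O:8]>>COC(=O)C[NH:3][BH2:1].COC[CH2:4][OH:8]`. On the left, N3 carries H3 and is bonded to B1, which carries H1. N3 also bears a methylene group that leads to a methyl ester, and the formal charges stand on N3 and B1. In the partner, C4 is doubly bonded to O8 and bears a methoxymethyl group.

As drawn, from left to right, this step is a transfer of two hydrogens from an amine borane to a carbonyl group.

Reading across, H3 goes to O8 and H1 goes to C4. So H3-N3 and B1-H1 break, H3-O8 and H1-C4 form, and C4-O8 drops to a single bond.

From these structures, the ester group should make H3 more acidic, and it should slightly weaken the hydride character at B1. The methoxymethyl group was mistakenly taken to make C4 somewhat less electrophilic, whereas its oxygen withdraws electrons inductively and makes C4 more electrophilic. The forecaster reasoned that no ion pair of high energy would form, because hydride and proton should arrive in a cycle that neutralises charge. For the overall change, the forecaster reasoned that strong carbon-hydrogen and oxygen-hydrogen bonds would replace a weak boron-hydrogen bond and a nitrogen-hydrogen bond. The forecaster argued that the boron-nitrogen bond would strengthen and that the lost carbon-oxygen pi bond would be the only major cost. The forecaster concluded that the step would run clearly downhill.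

Before we write any energy on the board, we fix the convention: the level is ωB97M-V/def2-TZVP//B3LYP-D3(BJ)/def2-SVP in the gas phase, the energies are given in electronic energy and a barrier is counted from the separated molecules, unless something else is named.

For the climb to the saddle point, the calculation gives a barrier that comes to 4.0 kcal/mol in electronic energy above the separated molecules at ωB97M-V/def2-TZVP//B3LYP-D3(BJ)/def2-SVP in the gas phase. The blind forecast of 22.0 kcal/mol for the barrier in electronic energy above the separated molecules at ωB97M-V/def2-TZVP//B3LYP-D3(BJ)/def2-SVP in the gas phase proved 18.0 kcal/mol too high.

Zero-point energy comes next, and the board now carries a barrier that comes to 3.5 kcal/mol in electronic energy with zero-point energy above the separated molecules at ωB97M-V/def2-TZVP//B3LYP-D3(BJ)/def2-SVP in the gas phase. Enthalpy brings us to a barrier that comes to 2.8 kcal/mol in enthalpy above the separated molecules at ωB97M-V/def2-TZVP//B3LYP-D3(BJ)/def2-SVP in the gas phase. Moving on to free energy, we reach a barrier that comes to 15.9 kcal/mol in free energy (harmonic, 1 atm) above the separated molecules at ωB97M-V/def2-TZVP//B3LYP-D3(BJ)/def2-SVP in the gas phase.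

The treatment of low modes after Grimme gives each vibration an entropy between that of a harmonic oscillator and that of a free rotor, closer to the rotor the softer the vibration, and it keeps zero-point energy and enthalpy harmonic. With that treatment we write a barrier that comes to 17.0 kcal/mol in free energy (low modes after Grimme, 1 atm) above the separated molecules at ωB97M-V/def2-TZVP//B3LYP-D3(BJ)/def2-SVP in the gas phase.

The standard state is the remaining item on our list, and the harmonic treatment there offers a barrier that comes to 14.0 kcal/mol in free energy (harmonic, 1 M) above the separated molecules at ωB97M-V/def2-TZVP//B3LYP-D3(BJ)/def2-SVP in the gas phase. Beside it we write a barrier that comes to 15.1 kcal/mol in free energy (low modes after Grimme, 1 M) above the separated molecules at ωB97M-V/def2-TZVP//B3LYP-D3(BJ)/def2-SVP in the gas phase.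

Now to where the step leads. The path ends with a -16.7 kcal/mol reaction energy in electronic energy between the minima at the two ends of the path at ωB97M-V/def2-TZVP//B3LYP-D3(BJ)/def2-SVP in the gas phase. The same path also carries a -15.4 kcal/mol reaction energy in electronic energy between the minima at the two ends of the path at B3LYP-D3(BJ)/def2-SVP in the gas phase. The separated molecules give a -25.4 kcal/mol reaction energy in electronic energy between the separate, relaxed molecules of the two sides at ωB97M-V/def2-TZVP//B3LYP-D3(BJ)/def2-SVP in the gas phase. The blind forecast of -23.0 kcal/mol for the reaction energy in electronic energy between the separate, relaxed molecules of the two sides at ωB97M-V/def2-TZVP//B3LYP-D3(BJ)/def2-SVP in the gas phase proved 2.4 kcal/mol too high.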